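`F/[CH:7]=[CH:1]/[CH:4]=[CH2:5].C1COC([CH:8]=[O:9])O1>>F[C@@H:7]1[CH:1]=[CH:4][CH2:5][C@H:8](C2OCCO2)[O:9]1`

`CS/[CH:7]=[CH:1]/[CH:4]=[CH2:5].C1COC([CH:8]=[O:9])O1>>CS[C@H:7]1[CH:1]=[CH:4][CH2:5][C@@H:8](C2OCCO2)[O:9]1`

The pair shown is made of two reactions of a single class: each time, from left to right as drawn, a hetero-Diels-Alder reaction of a diene with a heterodienophile.

The single change between the two reactions is the group on C7: a fluorine atom in the fluoro member, a methylthio group in the methylthio member. The left-hand side of each reaction holds two molecules. One is an open-chain diene, with double bonds between C7 and C1 and between C4 and C5, and a single bond between C1 and C4. The other is an aldehyde whose carbon C8 is doubly bonded to O9 and carries a dioxolane ring. The right-hand side of each holds one molecule, with a six-membered ring of O9, C7, C1, C4, C5 and C8. In both members, the new bonds are C5-C8 and C7-O9. No connection between atoms is gone. C1-C7, C5-C4 and C8-O9 each drop to a single bond, and C4-C1 rises to a double bond. The changed group stands directly on an atom whose bonds change, on both sides. On the left-hand side, C7 is an end carbon of the diene. On the right-hand side, C7 is a ring carbon bonded to O9 and C1. The fluoro member has its fluorine on C7; the methylthio member has its sulfur there, with the methyl group one atom further off.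

Either member's reaction energy is a difference between the separate, relaxed molecules of the two sides: right-hand side less left-hand side; lower means more negative or less positive, and a lower member is named only where the two differ by more than 1.0 kcal/mol; at neither level is a structure relaxed again: reactants and products stand as optimised at B3LYP-D3(BJ)/def2-SVP; neither the kind of energy nor the medium changes: each number is an electronic reaction energy in the gas phase.

The fluoro member's reaction energy at B3LYP-D3(BJ)/def2-SVP amounts to -39.4 kcal/mol, the methylthio member's to -32.7 kcal/mol; the difference comes to 6.7 kcal/mol, and the lower value belongs to the fluoro member.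

Taken at B3LYP-D3(BJ)/def2-TZVP, the reaction energy is -30.1 kcal/mol in the fluoro member's case and -23.4 kcal/mol in the methylthio member's, so that the fluoro member lies 6.7 kcal/mol lower.

On paper, the methylthio member's reaction forwards and the fluoro member's backwards add up to an exchange, whose energy is the methylthio member's reaction energy less the fluoro member's.

Putting B3LYP-D3(BJ)/def2-TZVP in place of B3LYP-D3(BJ)/def2-SVP shifts the fluoro member's reaction energy by +9.3 kcal/mol and the methylthio member's by +9.3 kcal/mol: the difference stays at +6.7 kcal/mol, the same to the tenth.

For this class the count runs over 1,499 pairs, which draw on 1,358 reactions: a pair's difference changes by a median of 0.5 kcal/mol, against 7.2 kcal/mol for a reaction energy alone, both as sizes; in eight pairs out of ten the change is 1.1 kcal/mol or less; ranking is possible at B3LYP-D3(BJ)/def2-SVP for 1,075 pairs: at B3LYP-D3(BJ)/def2-TZVP the ranking comes out the same in 990, opposite in 3, too close to call in 82; this pair was itself counted for the class.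

For one more pair from the class, the difference at B3LYP-D3(BJ)/def2-TZVP can be put equal to the one at B3LYP-D3(BJ)/def2-SVP, a rule that is off by 1.1 kcal/mol or less eight times out of ten; of the 1,075 ranked pairs the ranking survives in 990; one reaction energy alone shifts by 7.2 kcal/mol in the median, at least double the 0.5 kcal/mol of a difference; whether either level is right in itself, these counts do not say.

In this pair the difference is the same to the tenth at both settings, within the rule's 1.1 kcal/mol; the fluoro member stays the lower member, at B3LYP-D3(BJ)/def2-SVP and at B3LYP-D3(BJ)/def2-TZVP.

How often such an estimate holds was counted on some computed cases of the class; for further cases it may hold less often.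

On the same geometries the more reliable ωB97M-V/def2-TZVP gives reaction energies of -38.6 kcal/mol for the fluoro member and -32.1 kcal/mol for the methylthio member.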